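Which bonds have to be made and broken in `COC(=O)[c:2]1[cH:8][cH:1]oc(=O)[cH:6]1.C[C:5]#[C:7]C>>COC(=O)[C:2]1=[CH:8][C@@H:1]2OC(=O)[C@H:6]1[C:5](C)=[C:7]2C`?

As drawn, from left to right, this step is a Diels-Alder reaction of a 2-pyrone with an alkyne.

Two bonds form, C6-C5 and C1-C7, and no pair of bonded atoms comes apart completely. Everything else in the drawing is a change of bond order.

On the left stands the pyrone, a six-membered ring made up of C2, C8, C1, the ring oxygen, the carbonyl carbon and C6. Written with localised bonds, it has double bonds at C6-C2 and C8-C1. C2 carries the methyl ester group, while C8, C1 and C6 carry one hydrogen each. Beside it stands the alkyne, with a triple bond at C5-C7 and one methyl group on each of these two carbons.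

The new bond C6-C5 joins a methyl-bearing alkyne carbon to the ring carbon next to the carbonyl carbon. The new bond C1-C7 joins the other alkyne carbon to the ring carbon next to the ring oxygen.

On the right stands a single molecule, a bicyclic lactone. C6-C2 drops to a single bond. C8-C1 drops to a single bond. C2-C8 rises to a double bond. C5-C7 is a double bond in the product. C1 and C6 are now the two bridgeheads, connected by three bridges of two atoms each: the ring oxygen with the carbonyl carbon, C8 with C2, and C7 with C5. Both bridgeheads are stereocentres with a defined configuration in the drawing.

A reaction energy is the difference between the separate, relaxed molecules of the two sides; all energies are electronic energies in the gas phase; one set of geometries, optimised at B3LYP-D3(BJ)/def2-SVP, serves both levels. This step's reaction energy reads -33.7 kcal/mol at M06-2X/def2-TZVP and -39.3 kcal/mol at ωB97M-V/def2-TZVP, a shift of -5.6 kcal/mol. For this class (389 counted steps), the shift has its median at -4.9 kcal/mol; -5.9 kcal/mol to -4.3 kcal/mol holds eight of ten; among those counted, this step lies inside that span. Given a further step of the class, take 4.9 kcal/mol off its reaction energy at M06-2X/def2-TZVP to estimate the one at ωB97M-V/def2-TZVP, usually to within 1.0 kcal/mol, as far as that span reaches from the median; such a margin covers the move from one level to the other and says nothing of the error left at the second. For this step the rule yields -33.7 kcal/mol less 4.9 kcal/mol, that is -38.6 kcal/mol, against -39.3 kcal/mol at ωB97M-V/def2-TZVP; the two values lie 0.7 kcal/mol apart, inside the margin.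

How often such an estimate holds was counted on some computed cases of the class; for further cases it may hold less often.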